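The question: how far does the barrier of this step differ from level to level, on one set of optimised structures?

The reaction as drawn is `CC(=O)[CH:5]=[N+:6]=[N-:4].Fc1c(F)c(F)c(C[C:9]#[CH:2])c(F)c1F>>CC(=O)[C@@H:5]1[N:6]=[N:4][CH:2]=[C:9]1Cc1c(F)c(F)c(F)c(F)c1F`. In `CC(=O)[CH:5]=[N+:6]=[N-:4]`, C5 carries one hydrogen and a carbonyl group, and it is bonded to N6, which is bonded to the end atom N4; N6 bears a positive formal charge and N4 a negative one. In `[CH:2]#[C:9]Cc1c(F)c(F)c(F)c(F)c1F`, C2 is the alkyne end that carries hydrogen, while C9 carries a methylene group leading to a benzene ring with five fluorine atoms. The step drawn here, read from left to right, is a 1,3-dipolar cycloaddition of a diazo compound to an alkyne.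

Two bonds form, C5-C9 and N4-C2. C5-N6 drops to a single bond. C9-C2, a triple bond on the left, is a double bond on the right. The ring of the product, `CC(=O)[C@@H:5]1[N:6]=[N:4][CH:2]=[C:9]1Cc1c(F)c(F)c(F)c(F)c1F`, holds five atoms: C5, N6, N4, C2 and C9. At the saddle point the reacting atoms form a ring of five atoms, and the carbonyl group on C5 is s-trans, its oxygen on the side of its bond to C5 away from the double bond C5-N6.

The saddle point and the minima on both sides were optimised at B3LYP-D3(BJ)/def2-SVP; each other level is a single point on those geometries. What does each of those levels do to the barrier? How high is the barrier at each? And what is the reaction energy at each?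

The setting, unless another is named: electronic energy, B3LYP-D3(BJ)/def2-SVP, the gas phase, with a barrier measured from the separated molecules.

The shifts come first, beginning with the two levels that keep the basis set of the geometry's own level. With B3LYP-D3(BJ)/def2-SVP as the reference, B3LYP/def2-SVP//B3LYP-D3(BJ)/def2-SVP gives a barrier, counted from the separated molecules, that is 12.0 kcal/mol higher, in electronic energy in the gas phase. From B3LYP-D3(BJ)/def2-SVP to PBE0-D3(BJ)/def2-SVP//B3LYP-D3(BJ)/def2-SVP the barrier, counted from the separated molecules, moves by 0.0 kcal/mol: the two values count as about the same; both barriers are in electronic energy in the gas phase.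

Now the two levels with other basis sets. With B3LYP-D3(BJ)/def2-SVP as the reference, M06-2X/def2-TZVP//B3LYP-D3(BJ)/def2-SVP gives a barrier, counted from the separated molecules, that is 7.9 kcal/mol higher, in electronic energy in the gas phase. With B3LYP-D3(BJ)/def2-SVP as the reference, ωB97X-D/6-311+G(d,p)//B3LYP-D3(BJ)/def2-SVP gives a barrier, counted from the separated molecules, that is 6.1 kcal/mol higher, in electronic energy in the gas phase.

The barriers themselves come in the same order. The reference is a 12.3 kcal/mol barrier above the separated molecules, in electronic energy at B3LYP-D3(BJ)/def2-SVP in the gas phase. The first single point gives a 24.3 kcal/mol barrier above the separated molecules, in electronic energy at B3LYP/def2-SVP//B3LYP-D3(BJ)/def2-SVP in the gas phase. The second yields a 12.3 kcal/mol barrier above the separated molecules, in electronic energy at PBE0-D3(BJ)/def2-SVP//B3LYP-D3(BJ)/def2-SVP in the gas phase. The third has a 20.2 kcal/mol barrier above the separated molecules, in electronic energy at M06-2X/def2-TZVP//B3LYP-D3(BJ)/def2-SVP in the gas phase. The calculation closes the series with an 18.4 kcal/mol barrier above the separated molecules, in electronic energy at ωB97X-D/6-311+G(d,p)//B3LYP-D3(BJ)/def2-SVP in the gas phase.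

What separates the two sides of the reaction, from the reactants to `CC(=O)[C@@H]1N=NC=C1Cc1c(F)c(F)c(F)c(F)c1F`? The reference has a reaction energy that comes to -50.1 kcal/mol between the separate, relaxed molecules of the two sides, in electronic energy at B3LYP-D3(BJ)/def2-SVP in the gas phase. The first single point gives a reaction energy that comes to -38.6 kcal/mol between the separate, relaxed molecules of the two sides, in electronic energy at B3LYP/def2-SVP//B3LYP-D3(BJ)/def2-SVP in the gas phase. The second yields a reaction energy that comes to -58.1 kcal/mol between the separate, relaxed molecules of the two sides, in electronic energy at PBE0-D3(BJ)/def2-SVP//B3LYP-D3(BJ)/def2-SVP in the gas phase. The third has a reaction energy that comes to -45.2 kcal/mol between the separate, relaxed molecules of the two sides, in electronic energy at M06-2X/def2-TZVP//B3LYP-D3(BJ)/def2-SVP in the gas phase. The series closes with a reaction energy that comes to -51.7 kcal/mol between the separate, relaxed molecules of the two sides, in electronic energy at ωB97X-D/6-311+G(d,p)//B3LYP-D3(BJ)/def2-SVP in the gas phase.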